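Look at the reacting atoms in this step, everyone: `C[C:3](C)=[S+:6][O-:9].CC[C:2]#[C:8]C(=O)OC>>CC[C:2]1=[C:8](C(=O)OC)[O:9][S:6][C:3]1(C)C`. On the left, two methyl groups sit on C3, an ethyl group sits on C2 and a methyl ester group sits on C8. As drawn, from left to right, this step is a 1,3-dipolar cycloaddition of a sulfine (a thiocarbonyl oxide) to an alkyne.

What are the two molecules on the left? One is built on C3, which is doubly bonded to S6; S6 carries a formal positive charge and holds O9, which carries a formal negative charge. The other is an open chain with a triple bond between C2 and C8. And what stands on the right? You have one neutral molecule with a five-membered ring, made of C3, C2, C8, O9 and S6. Which bonds are new? There are two: C3-C2 joins the central carbon of the sulfine to the ethyl-bearing end of the alkyne, and O9-C8 joins the oxygen to the ester-bearing end. Is any bond gone? None is lost outright, but C3-S6 drops to a single bond, and C2-C8, triple on the left, is drawn double in the ring. And the charges? The formal charges on S6 and O9 are gone on the right.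

Each reaction energy is taken between the separate, relaxed molecules of the two sides; all energies are electronic energies in the gas phase; one set of geometries, optimised at B3LYP-D3(BJ)/def2-SVP, serves both levels. At B3LYP-D3(BJ)/def2-SVP this step's reaction energy is -58.5 kcal/mol; at ωB97M-V/def2-TZVP it is -47.8 kcal/mol; the shift is +10.7 kcal/mol. In this class, with 679 steps counted, the median shift is +11.6 kcal/mol, with eight of ten between +9.0 kcal/mol and +13.7 kcal/mol; among those counted, this step lies inside that span. For a further step of this class, the estimate of the reaction energy at ωB97M-V/def2-TZVP is the value at B3LYP-D3(BJ)/def2-SVP plus 11.6 kcal/mol, give or take 2.6 kcal/mol (how far the span above reaches from its median); what the margin covers is the shift's spread among the counted steps, not the error of either level. Applied to this step, the rule turns -58.5 kcal/mol into -46.9 kcal/mol (plus 11.6 kcal/mol); the calculation at ωB97M-V/def2-TZVP has -47.8 kcal/mol, 0.9 kcal/mol away, inside the margin.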